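`C=CC[N+:4](=[CH2:9])[O-:8].C1CC1[CH:3]=[CH2:7]>>C=CC[N:4]1[CH2:9][CH2:7][C@H:3](C2CC2)[O:8]1`

`C=CC[N+:4](=[CH2:9])[O-:8].FC(F)(F)C(F)(F)[CH:3]=[CH2:7]>>C=CC[N:4]1[CH2:9][CH2:7][C@H:3](C(F)(F)C(F)(F)F)[O:8]1`

The two reactions drawn here belong to one class: read from left to right, each is a 1,3-dipolar cycloaddition of a nitrone to an alkene.

The single change between the two structures is the group on C3: the cyclopropyl member carries a cyclopropyl ring there, the pentafluoroethyl member a pentafluoroethyl group. The nitrone is the same molecule in both. Its N4 bears an allyl group and a formal positive charge; N4 is doubly bonded to the methylene carbon C9 and singly bonded to O8, which holds a formal negative charge. The three atoms C9, N4 and O8 make up the dipole. The alkene of the cyclopropyl member is vinylcyclopropane. That of the pentafluoroethyl member is a terminal alkene whose substituent is a difluorinated carbon joined to a trifluoromethyl group. In each alkene C7 is the methylene end, and C3 is the inner carbon, with one hydrogen. In both reactions two bonds form, C9-C7 and O8-C3, and none breaks. C9-N4 drops to a single bond, and so does C7-C3. The varied group is therefore attached directly to an atom that receives a new bond, O8-C3. The allyl group on N4 plays no part in the drawn change, and its double bond remains. Each product is an isoxazolidine, a saturated ring of five atoms running N4, C9, C7, C3, O8 and back to N4. In it N4 and O8 are neutral, and C3 is a stereocentre bearing the varied group.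

The numbers compared are electronic energies in the gas phase; the geometries come from B3LYP-D3(BJ)/def2-SVP for both levels; both members' barriers are counted from the separated molecules; gaps of 1.0 kcal/mol or less are left uncalled.

At B3LYP-D3(BJ)/def2-SVP one finds a barrier of 6.4 kcal/mol for the cyclopropyl member and of 3.7 kcal/mol for the pentafluoroethyl member; between the two lies a gap of 2.7 kcal/mol, the pentafluoroethyl member being the lower.

At ωB97M-V/def2-TZVP, the cyclopropyl member has a barrier of 11.5 kcal/mol and the pentafluoroethyl member one of 9.9 kcal/mol: the pentafluoroethyl member has the lower one, by 1.6 kcal/mol.

With the change of level the cyclopropyl member's barrier moves by +5.1 kcal/mol and the pentafluoroethyl member's by +6.2 kcal/mol; with its sign, as the pentafluoroethyl member's barrier less the cyclopropyl member's, the gap reads -2.7 kcal/mol and then -1.6 kcal/mol: a move of 1.1 kcal/mol.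

With 153 pairs of 197 reactions of this class counted, a single barrier moves by a median of 5.3 kcal/mol, the gap of a pair by a median of 0.6 kcal/mol, signs left aside; eight of ten gaps keep within 1.2 kcal/mol; among the 94 pairs with a called gap at B3LYP-D3(BJ)/def2-SVP the order is the same at ωB97M-V/def2-TZVP for 70, the other way round for none and too close to call for 24; the count holds this pair too.

As for a further pair of this class, what the gap is at B3LYP-D3(BJ)/def2-SVP serves as the estimate at ωB97M-V/def2-TZVP, and 1.2 kcal/mol is what eight of ten keep within; a barrier by itself moves by 5.3 kcal/mol in the median, at least twice as far as a gap (0.6 kcal/mol); none of these numbers says how accurate either level is.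

Worked on this pair: a move of 1.1 kcal/mol, within the 1.2 kcal/mol that eight of ten keep; the pentafluoroethyl member has the lower barrier at B3LYP-D3(BJ)/def2-SVP and at ωB97M-V/def2-TZVP alike: the order holds.

How often such an estimate holds was counted on some computed cases of the class; for further cases it may hold less often.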